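The question: the ring of `COc1cccc(C2=CC(=O)[C@@H]2C)c1` opens by two rival paths, so what are they, how high is the barrier on each, and what sets their transition states apart?

The answer starts with the drawing, `COc1cccc([C:6]2=[CH:1][C:8](=O)[C@@H:3]2C)c1>>COc1cccc(/[C:6]([CH:1]=[C:8]=O)=[CH:3]/C)c1`. The ring has four atoms: C6, C1, C8 and C3. C8 is the carbonyl carbon. C6 bears the meta-methoxyphenyl group and is double-bonded to C1, which carries one hydrogen. C3 bears the methyl group and one hydrogen, and it stands between C6 and C8. The bond that breaks is C8-C3, the link between the carbonyl carbon and the methyl-bearing carbon. As the ring opens, C8-C1 rises to a double bond, C6-C3 rises to a double bond and C1-C6 drops to a single bond. The open chain then has a ketene at C1 and C8. At C6 the new alkene carries the meta-methoxyphenyl group and the ketene chain, and at C3 it carries the methyl group and hydrogen.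

That alkene is where the fork lies. Both paths break C8-C3, and they go by the geometry of the new alkene. The E-alkene path ends at `C/C=C(\C=C=O)c1cccc(OC)c1`, and the Z-alkene path ends at `C/C=C(/C=C=O)c1cccc(OC)c1`. Which of them has the lower barrier? And what do the two transition states look like?

Start with the breaking bond. Bond orders are Wiberg bond orders in the IAO basis, at B3LYP-D3(BJ)/def2-SVP. Following the ring opening to the saddle point of each path, C8-C3 has made 59% of its change in bond order at the E-alkene transition state. On the rival path, C8-C3 has made 56% of its change in bond order at the Z-alkene transition state.

Now for the energies: unless something else is named, an energy here is an electronic energy at ωB97M-V/def2-TZVP on geometries from B3LYP-D3(BJ)/def2-SVP in the gas phase, and a barrier is counted from the reactant at its lowest located minimum. Both barriers are counted from the one reactant that the paths share. From the E-alkene path to the Z-alkene path the barrier in electronic energy above the reactant at its lowest located minimum at ωB97M-V/def2-TZVP//B3LYP-D3(BJ)/def2-SVP in the gas phase goes down by 3.4 kcal/mol, from 31.8 kcal/mol to 28.4 kcal/mol. For the ring opening of this reactant, the Z-alkene path is favoured over the E-alkene path, of the paths computed.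

What sets the two transition states apart? One question is where each stands along its path. The transition state is central in both paths. A second question is how far the breaking bond has come in each. The share of its change in bond order that C8-C3 has made at the E-alkene transition state, 59%, and that at the Z-alkene transition state, 56%, are about the same.

Then come the two ends of the paths. How do the two products compare in energy with the reactant? The reaction energy in electronic energy between the reactant and the product, each at its lowest located minimum at ωB97M-V/def2-TZVP//B3LYP-D3(BJ)/def2-SVP in the gas phase on the E-alkene path, 1.7 kcal/mol, and that on the Z-alkene path, 2.3 kcal/mol, are about the same.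

Last, how far does the gap between the barriers hang on the level of theory? The barrier in electronic energy above the reactant at its lowest located minimum at B3LYP-D3(BJ)/def2-SVP in the gas phase on the Z-alkene path, 25.6 kcal/mol, is lower than that on the E-alkene path, 28.9 kcal/mol.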